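The forecaster thought first of a cycloaddition in which a four-carbon unit of one ring meets a two-carbon unit of the other. What can be read off the drawing before any reasoning? The whole change is `Cl[c:5]1o[cH:8][cH:4][cH:7]1.O=C1C=C(Cl)C(=O)[CH:3]=[CH:6]1>>O=C1C=C(Cl)C(=O)[C@H:3]2[C@@H:8]3O[C@@:5](Cl)([CH:7]=[CH:4]3)[C@@H:6]12`. To fix the names, partner A is `Cl[c:5]1[cH:7][cH:4][cH:8]o1`, which bears C4, C5, C7 and C8, and partner B is `O=C1[CH:6]=[CH:3]C(=O)C(Cl)=C1`, which bears C3 and C6. C5 carries a chlorine and is bonded to the ring oxygen, and C8 is the other carbon bonded to that oxygen. The bonds C5-C6 and C8-C3 are new bonds, and the reacting atoms make a ring of six atoms at the endo transition state.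

The forecaster reasoned that the two new bonds should be unequal at the transition state. It reasoned that the chlorine on C5 would push electron density toward C8, so that C8 would be the readier end of partner A. The forecaster judged C3 to be the readier carbon of partner B. C8-C3 was therefore expected to be the closer contact and C5-C6 the more distant one. On the barrier, the forecaster argued that partner A would pay for giving up the delocalisation of its ring. It thought that the chlorine on partner B would help the reaction, while the chlorine on partner A was expected to damp it a little. The forecaster assumed that little heat would be released, and it concluded that the transition state would be central.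

What has to be known first is where the two contacts stand at the saddle point. For the contact at the chlorinated carbon, the optimised structure has a C5-C6 distance of 2.10 Å at the transition state. On this distance, the forecast of 2.38 Å for C5-C6 was 0.28 Å too long. And the contact at the other end of partner A? There the geometry shows a C8-C3 distance of 2.03 Å. The forecast of 2.16 Å for C8-C3 was 0.13 Å too long, which counts as a hit.

A distance alone does not tell how much of a bond is there, so a measure of bonding is needed, and its definition comes before it: the bond orders are of Wiberg's kind, in the IAO basis and the charges are IAO charges, at B3LYP-D3(BJ)/def2-SVP. By that measure, the bond order of C5-C6 at the transition state, 0.43, and that of C8-C3, 0.48, are about the same. Counted as a share of the whole change, the two forming bonds have made 49% of their change in bond order on average at the transition state. As to where on the path the saddle point lies, the blind forecast that the transition state would be central holds: the transition state is central.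

How high is the climb, and from which zero is it counted? The convention has to be settled before any energy is named: barriers are counted from the separated molecules; unless something else is named they are given in enthalpy, in the gas phase, at ωB97M-V/def2-TZVP//B3LYP-D3(BJ)/def2-SVP. How the height depends on the method is the next thing a sceptic asks. With the geometry kept fixed, the barrier in enthalpy above the separated molecules in the gas phase, always with the saddle point and the minima on both sides as optimised at B3LYP-D3(BJ)/def2-SVP, comes to 11.5 kcal/mol at B3LYP-D3(BJ)/def2-SVP, 22.5 kcal/mol at B3LYP/6-31G(d), 15.2 kcal/mol at M06-2X/def2-TZVP, 13.7 kcal/mol at ωB97X-D/6-311+G(d,p) and 13.9 kcal/mol at ωB97M-V/def2-TZVP. What is the price of bringing each molecule into shape? In the decomposition of the electronic energy, the 26.9 kcal/mol of electronic energy to distort partner A, the 14.0 kcal/mol of electronic energy to distort partner B and the electronic interaction energy of -29.7 kcal/mol between them add up to the barrier of 11.2 kcal/mol in electronic energy above the separated molecules at B3LYP-D3(BJ)/def2-SVP in the gas phase. The climb under the stated convention comes out as a barrier of 13.9 kcal/mol in enthalpy above the separated molecules at ωB97M-V/def2-TZVP//B3LYP-D3(BJ)/def2-SVP in the gas phase. For this height, the blind forecast of 19.5 kcal/mol for the barrier in enthalpy above the separated molecules at ωB97M-V/def2-TZVP//B3LYP-D3(BJ)/def2-SVP in the gas phase was 5.6 kcal/mol too high.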